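Take the reaction as drawn, `CO[C:7]([C+:8](C)[CH:3]=[CH2:1])=[CH2:6]>>CO[C:7]1=[C:8](C)[CH+:3][CH2:1][CH2:6]1`, and start with what hangs on the carbon chain. A methoxy group sits on C7, joined there through its oxygen, and a methyl group sits on C8, the next carbon along. C8 carries the formal positive charge in the drawing and has no hydrogen on it. The step drawn here, read from left to right, is a 4 pi electrocyclic ring closure of a pentadienyl cation.

The reactant, `CO[C:7]([C+:8](C)[CH:3]=[CH2:1])=[CH2:6]`, is an open chain of five carbons, and read from one end it runs C6, C7, C8, C3, C1. Both ends, C6 and C1, are methylene ends, each carrying two hydrogens, and each is the outer carbon of a drawn double bond: C6 is doubly bonded to C7, and C1 to C3. C3 carries one hydrogen and stands between C1 and the charged C8.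

The two methylene ends are the atoms that must join. C1-C6 forms as the new bond, C1-C3 drops to a single bond, and C7-C6 drops to a single bond. No hydrogen moves, and both substituents stay on their carbons. The product, `CO[C:7]1=[C:8](C)[CH+:3][CH2:1][CH2:6]1`, has a five-membered ring, closed by the new bond, and C1 and C6 stand in it as neighbouring methylene groups. The formal positive charge now stands on C3, and the one drawn double bond of the ring has the methoxy group at one end and the methyl group at the other.

Barriers from the reactant at its lowest located minimum, in electronic energy, in the gas phase, on geometries optimised at B3LYP-D3(BJ)/def2-SVP. This step's barrier reads 5.1 kcal/mol at B3LYP-D3(BJ)/def2-SVP and 3.5 kcal/mol at ωB97M-V/def2-TZVP, a move by -1.6 kcal/mol. The class's own record, 188 steps computed alike: a median move of -2.1 kcal/mol, eight of ten from -4.1 kcal/mol to -0.4 kcal/mol: this step lies inside that span. In eight of ten or more of these steps the class's median, added to the barrier at B3LYP-D3(BJ)/def2-SVP, gave the barrier at ωB97M-V/def2-TZVP to within 2.0 kcal/mol: on a next step of the class computed alike allow for that much. On this step itself 5.1 kcal/mol with the median added gives 3.0 kcal/mol, 0.5 kcal/mol from the 3.5 kcal/mol at ωB97M-V/def2-TZVP: within that allowance; without the median added the miss is 1.6 kcal/mol; this step is one of the 188 steps counted.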